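Notes to self, reading the drawing: `CC(=O)[C:8]#[N+:5][O-:6].CC[C:3]#[CH:9]>>CC[c:3]1[o:6][n:5][c:8](C(C)=O)[cH:9]1`. An acetyl group sits on C8, joined through its carbonyl carbon, and an ethyl group sits on C3, joined through its methylene end, while C9 carries a single hydrogen. As drawn, from left to right, this step is a 1,3-dipolar cycloaddition of a nitrile oxide to an alkyne. On the left, `CC(=O)[C:8]#[N+:5][O-:6]` is the acetyl nitrile oxide: its reacting chain runs C8, N5, O6, with a triple bond between C8 and N5, a formal plus charge on N5 and a formal minus charge on O6. Its partner `[CH:9]#[C:3]CC` is a terminal alkyne, with the triple bond C9-C3 at the end of a four-carbon chain. On the right, `CC[c:3]1[cH:9][c:8](C(C)=O)[n:5][o:6]1` is an uncharged isoxazole, a five-membered ring that runs C3, O6, N5, C8, C9 and closes back on C3. Two bonds form: C8-C9 joins the nitrile oxide carbon to the hydrogen-bearing end of the alkyne, and O6-C3 joins the oxygen to the ethyl-bearing end. No bond is gone outright. With the ring written in alternating single and double bonds, C8-N5 drops to a double bond and C9-C3 drops to a double bond. Each reaction energy is taken between the separate, relaxed molecules of the two sides; the two levels differ in how the energy is computed, not in the structures: the geometries are those of B3LYP-D3(BJ)/def2-SVP; electronic energies in the gas phase are used throughout. This step's reaction energy reads -86.1 kcal/mol at M06-2X/def2-TZVP and -90.0 kcal/mol at ωB97M-V/def2-TZVP, a shift of -3.9 kcal/mol. In this class, with 231 steps counted, the median shift is -4.8 kcal/mol and eight of ten fall between -5.4 kcal/mol and -3.9 kcal/mol; this step is among those counted and lies at the upper end of that span. With a further step of this class in hand, the estimate of the reaction energy at ωB97M-V/def2-TZVP is the value at M06-2X/def2-TZVP less 4.8 kcal/mol, usually to within 0.9 kcal/mol (how far that span reaches from its median); that margin is on the change of level alone. For this step the rule yields -86.1 kcal/mol less 4.8 kcal/mol, that is -90.9 kcal/mol; the value computed at ωB97M-V/def2-TZVP is -90.0 kcal/mol, 0.9 kcal/mol away, inside the margin.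

How often such an estimate holds was counted on some computed cases of the class; for further cases it may hold less often.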